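Right, the structures. `CC[C:9](CC)([CH2:6]C=O)[Se@@:8](C)=[O:2]>>CC[C:9](CC)=[CH:6]C=O.C[Se:8][OH:2]`

I read the left side. Se8 carries a methyl group, O2 and C9. C9 carries two ethyl groups and C6. C6 carries H6, a second hydrogen and the aldehyde group. O2 and H6 are the atoms to watch.

Now the right side. H6-O2 forms. H6-C6 breaks. C9-Se8 breaks. C6-C9 rises to a double bond. Se8-O2 drops to a single bond. Selenium leaves with its methyl group and O2, and O2 now holds the former H6.

As drawn, from left to right, this step is a selenoxide syn elimination.

I commit to that step and turn to the saddle point. Its geometry and the minima on both sides come from B3LYP-D3(BJ)/def2-SVP. The transition state is s-cis: the non-reacting carbonyl group on C6 has its oxygen on the same side of its bond to C6 as the forming double bond C6-C9. What does it cost to reach this structure? And what number does each other level attach to it?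

The setting, unless another is named: electronic energy, B3LYP-D3(BJ)/def2-SVP, the gas phase, with a barrier measured from the reactant at its lowest located minimum.

I start at the geometry's own level. The climb comes out as a 6.9 kcal/mol barrier in electronic energy above the reactant at its lowest located minimum at B3LYP-D3(BJ)/def2-SVP in the gas phase.

The other levels enter as single points on those same structures. I take them one at a time. The calculation yields a 10.5 kcal/mol barrier in electronic energy above the reactant at its lowest located minimum at M06-2X/6-31G(d)//B3LYP-D3(BJ)/def2-SVP in the gas phase. Next on my list stands a 6.8 kcal/mol barrier in electronic energy above the reactant at its lowest located minimum at PBE0-D3(BJ)/def2-SVP//B3LYP-D3(BJ)/def2-SVP in the gas phase.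

Now the two ends of the step. What separates the reactant from the products? I write down a -3.6 kcal/mol reaction energy in electronic energy between the separate, relaxed molecules of the two sides at B3LYP-D3(BJ)/def2-SVP in the gas phase. Then comes a -4.6 kcal/mol reaction energy in electronic energy between the separate, relaxed molecules of the two sides at M06-2X/6-31G(d)//B3LYP-D3(BJ)/def2-SVP in the gas phase. The last entry is a 0.3 kcal/mol reaction energy in electronic energy between the separate, relaxed molecules of the two sides at PBE0-D3(BJ)/def2-SVP//B3LYP-D3(BJ)/def2-SVP in the gas phase.

Back to the barrier. Which way does each level shift it, and by how much, against the geometry's own level? I keep the same order.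

In electronic energy in the gas phase, the change from B3LYP-D3(BJ)/def2-SVP to M06-2X/6-31G(d)//B3LYP-D3(BJ)/def2-SVP raises the barrier, counted from the reactant at its lowest located minimum, by 3.6 kcal/mol.

One comparison remains.

In electronic energy in the gas phase, the change from B3LYP-D3(BJ)/def2-SVP to PBE0-D3(BJ)/def2-SVP//B3LYP-D3(BJ)/def2-SVP moves the barrier, counted from the reactant at its lowest located minimum, by 0.1 kcal/mol: the two values count as about the same.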